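A: On seeing `C=[C:4]1[CH-:8][CH2:6][N@@H+:1]1C`, the forecaster thought of a ring opening driven by the two formal charges. The carbanion C8 is bonded to C6. C6 is bonded to the ammonium nitrogen N1. All three sit in a four-membered ring with C4, which carries an exocyclic methylene group.

B: And the product?

A: It is `C=[C:4]([CH:8]=[CH2:6])[NH:1]C`, an open chain without formal charges. N1-C6 breaks, and C8-C6 rises to a double bond.

B: How did the forecaster get from there to a barrier?

A: The forecaster reasoned that the lone pair on C8 would push toward C6 while the nitrogen departs as a neutral amine. It reasoned that the gas phase would offer nothing to steady separated charges, so that cancelling them should release a great deal of energy. The forecaster argued that opening the small ring should add to that release. It thought the carbanion was only weakly stabilised, whereas the electrons of the product would sit in a conjugated diene.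

B: Then the step was expected to be easy?

A: Yes, the forecaster expected a low barrier. The forecaster inferred that so large a release of energy should place the transition state early, that is, close to the reactant. It expected the N1-C6 distance there to be stretched only somewhat beyond an ordinary ammonium carbon-nitrogen bond.

B: Let us go to the geometry. What happens to the breaking bond?

A: The optimised structures have N1-C6 measuring 1.53 Å at the reactant end of the path and N1-C6 measuring 1.83 Å at the transition state. On that distance, the forecast of 1.95 Å for N1-C6 is 0.12 Å longer than the calculated value and counts as a hit.

B: Is the saddle point a proper one, and does anything lie between it and the product?

A: The frequency analysis shows a single imaginary frequency of 671i cm-1, and the path has a single stage.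

B: A length alone says nothing about the electrons. What is counted?

A: A note on the definitions: bond orders are Wiberg bond orders in the IAO basis and charges are IAO charges, at B3LYP-D3(BJ)/def2-SVP. The saddle point shows N1-C6 with a bond order of 0.62 at the transition state, C8-C6 with a bond order of 1.28 and C4-C8 with a bond order of 1.31.

B: How far along is the breaking bond by that count?

A: In the calculation, N1-C6 has made 32% of its change in bond order.

B: Where does that put the saddle point on the path?

A: The blind forecast that the transition state would be early holds: the saddle point is early.

B: Do the charges on the two ends of the breaking bond move?

A: The nitrogen carries a charge of -0.07 e on N1 at the reactant end of the path and a charge of -0.17 e on N1 at the transition state. The carbon carries a charge of -0.10 e on C6 at the reactant end of the path and a charge of -0.10 e on C6 at the transition state.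

B: Now the energies. Counted from where, and how?

A: The convention: barriers are counted from the minimum at the reactant end of the path; unless something else is named they are given in electronic energy, in the gas phase, at ωB97M-V/def2-TZVP//B3LYP-D3(BJ)/def2-SVP. The opening of the ring comes with a reaction energy in electronic energy between the minima at the two ends of the path at ωB97M-V/def2-TZVP//B3LYP-D3(BJ)/def2-SVP in the gas phase that comes to -54.9 kcal/mol.

B: And the climb to the saddle point, method by method?

A: The geometry's own method yields a barrier in electronic energy above the minimum at the reactant end of the path at B3LYP-D3(BJ)/def2-SVP in the gas phase that comes to 8.6 kcal/mol. A second functional yields a barrier in electronic energy above the minimum at the reactant end of the path at M06-2X/def2-TZVP//B3LYP-D3(BJ)/def2-SVP in the gas phase that comes to 12.1 kcal/mol. The reference method arrives at a barrier in electronic energy above the minimum at the reactant end of the path at ωB97M-V/def2-TZVP//B3LYP-D3(BJ)/def2-SVP in the gas phase that comes to 11.2 kcal/mol.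

B: How does that stand against what was written down beforehand?

A: For the height of the climb, the blind forecast of 6.0 kcal/mol for the barrier in electronic energy above the minimum at the reactant end of the path at ωB97M-V/def2-TZVP//B3LYP-D3(BJ)/def2-SVP in the gas phase lies 5.2 kcal/mol under the calculated value.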